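Here is the step on the board: `O=[C:3]=[C:6](F)F.FC(F)[C:8]#[C:5]C(F)(F)F>>O=[C:3]1[C:6](F)(F)[C:8](C(F)F)=[C:5]1C(F)(F)F`. Two new bonds have to be made, C6-C8 and C3-C5. Nothing has to break outright, but C6-C3 drops to a single bond, and C5-C8, drawn triple on the left, is drawn double on the right. The step drawn here, read from left to right, is a [2+2] cycloaddition of a ketene with an alkyne to a cyclobutenone. Partner A is `O=[C:3]=[C:6](F)F`, which bears C3 and C6, and partner B is `FC(F)[C:8]#[C:5]C(F)(F)F`, which bears C5 and C8.

Let us look at what sits on the four reacting carbons. C3 carries the oxygen and is bonded to C6, which carries two fluorine atoms. C8 carries a difluoromethyl group, and C5 carries a trifluoromethyl group. The product on the right has a four-membered ring. That leaves us with several open questions. Do the two new bonds grow at one pace, or does one of them come further at the saddle point? Which partner gives electrons to the other? What does it take to bend each partner into shape? How high is the climb, and where does the step end?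

We go to the saddle point and start with distances. The optimised structure there has 2.83 Å for C6-C8 and 1.98 Å for C3-C5 at the transition state, and it carries a single imaginary frequency of 353i cm-1. Beside these we set the finished ring, with C6-C8 at 1.53 Å at the product end of the path and C3-C5 at 1.51 Å. What moves in the imaginary mode? Of the stretching of the two forming bonds in the imaginary mode, C3-C5 makes up 97%.

Now we want a measure of progress along each bond. The charges are IAO charges and the bond orders are of Wiberg's kind, in the IAO basis, at B3LYP-D3(BJ)/def2-SVP. On that measure we find a bond order of 0.32 for C3-C5 at the transition state and a bond order of 0.10 for C6-C8. The two old bonds show a bond order of 1.43 for C6-C3 and a bond order of 2.46 for C5-C8. Counted as progress, C3-C5 stands at 33% of its change in bond order, and C6-C8 stands at 11% of its change in bond order. Along the path C6-C8 lags behind C3-C5. Where does this place the saddle point between the two ends? This is an early transition state. And what is the shape of the path? The path runs in two stages through a single transition state, with no minimum between them.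

Which way does charge move on the way up? In the calculation, partner B has given up 0.10 e of charge at the transition state, and partner A has taken up 0.10 e of charge at the transition state. The frontier orbitals offer two pairings: the gap from the HOMO of partner A to the LUMO of partner B at B3LYP-D3(BJ)/def2-SVP, 5.5 eV, is smaller than the gap from the HOMO of partner B to the LUMO of partner A at B3LYP-D3(BJ)/def2-SVP, 6.5 eV.

We turn to energies. The level is B3LYP-D3(BJ)/def2-TZVP//B3LYP-D3(BJ)/def2-SVP in the gas phase, the energies are given in electronic energy and a barrier is counted from the separated molecules, unless something else is named. How high is the climb? The calculation gives a barrier that comes to 10.6 kcal/mol above the separated molecules, in electronic energy at B3LYP-D3(BJ)/def2-TZVP//B3LYP-D3(BJ)/def2-SVP in the gas phase. And what does the bending cost each partner? The electronic distortion energy of partner B at B3LYP-D3(BJ)/def2-SVP in the gas phase, 4.2 kcal/mol, is smaller than that of partner A, 12.3 kcal/mol. We can now write the whole balance for the saddle point. The 12.3 kcal/mol of electronic energy to distort partner A, the 4.2 kcal/mol of electronic energy to distort partner B and the electronic interaction energy of -9.6 kcal/mol between them add up to the barrier of 6.9 kcal/mol in electronic energy above the separated molecules at B3LYP-D3(BJ)/def2-SVP in the gas phase. Where does the step end? The calculation arrives at a reaction energy of -67.0 kcal/mol between the separate, relaxed molecules of the two sides, in electronic energy at B3LYP-D3(BJ)/def2-TZVP//B3LYP-D3(BJ)/def2-SVP in the gas phase.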